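An imine carbon on one side and, across an oxygen, a carbonyl carbon with a hydroxyl group on the other flank the methyl-bearing stereocentre in `[H]/N=[CH:5]/[C@@H:7](C)[O:6][C:3](=O)O>>C[CH:7]=[O:6].[H]/N=[CH:5]/[C:3](=O)O`. The class of this step gathers steps that start from one molecule, drawn from two public data sets and recomputed at one level, in each of which, as here, a carbon-carbon bond forms, a carbon-carbon bond breaks, a carbon-oxygen bond breaks and a carbon-oxygen single bond becomes a double bond. The sorting looks at the changing bonds and at which of them share an atom, at nothing beyond in the molecule; the members hold up to 10 non-hydrogen atoms.

What is the starting molecule? It is one open chain. C5 is the imine carbon: it bears one hydrogen and a double bond to a nitrogen that carries a hydrogen of its own, and a single bond joins it to C7. C7 is a stereocentre with a hydrogen and a methyl group. O6 links C7 to C3, and C3 bears a carbonyl oxygen and a hydroxyl group, which makes this end of the chain a monoester of carbonic acid.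

Which bonds change? C3-C5 forms. C7-C5 breaks, and C3-O6 breaks. C7-O6 rises to a double bond. At the saddle point, C3, C5, C7 and O6 are the ring of four reacting atoms.

What comes out? Two molecules. The new C3-C5 bond gives the imine carbon a carboxylic acid group, and C7 now bears its methyl group, its hydrogen and a double bond to O6, as acetaldehyde.

B3LYP-D3(BJ)/def2-SVP, gas phase, for energies, geometries and harmonic frequencies alike; in this class one molecule passes through the saddle point, and both barriers count from the minimum at the reactant end of the path. Zero-point energy is what a molecule's vibrations keep at absolute zero; a barrier takes in its change from starting point to saddle point. This step's barrier goes from 95.5 kcal/mol in electronic energy to 91.6 kcal/mol with zero-point energy: by -3.9 kcal/mol. The class is counted over 101 steps: their median correction is -3.2 kcal/mol, and four in five of them fall between -4.4 kcal/mol and -2.2 kcal/mol; the step told here lies inside that range. For a further step of the class: its electronic barrier less 3.2 kcal/mol, margin 1.2 kcal/mol: enough in at least four of five counted steps. Tried on this step: 95.5 kcal/mol with 3.2 kcal/mol taken off comes to 92.3 kcal/mol; the calculation gives 91.6 kcal/mol: 0.7 kcal/mol off, inside the margin.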